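`CO[B:2](OC)[CH2:8][C:5](c1ccc([N+](=O)[O-])cc1)=[O:7]`

B2-O7 has to be made and B2-C8 has to be broken: those are the two bonds to look for in the reaction as drawn, `CO[B:2](OC)[CH2:8][C:5](c1ccc([N+](=O)[O-])cc1)=[O:7]>>CO[B:2](OC)[O:7][C:5](c1ccc([N+](=O)[O-])cc1)=[CH2:8]`. As drawn, from left to right, this step is a 1,3-shift of boron from carbon to oxygen in an alpha-boryl ketone.

Look at the left-hand side. What does boron carry there? B2 bears three groups: two methoxy groups, each bound through its oxygen, and the methylene carbon C8. Boron therefore starts with two bonds to oxygen and one to carbon. C8 carries two hydrogens, and its remaining bond goes to C5. And what sits at C5? The carbonyl oxygen O7, doubly bonded, and a benzene ring. That ring has a nitro group para to the bond to C5. O7 bears nothing else as drawn.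

Now count the changes. How many bonds form? One: B2-O7. How many break? One: B2-C8. Two further bonds change their order: C8-C5 rises to a double bond, and C5-O7 drops to a single bond. So you have four reacting atoms, B2, C8, C5 and O7. The methoxy groups, the benzene ring and the nitro group keep their bonds as drawn.

What is new on the right-hand side? Boron now bears three oxygens, O7 and the two methoxy oxygens, and no carbon. O7 links B2 to C5, and C8 is a methylene end, double-bonded to C5, which still holds the ring.

Electronic energies in the gas phase, barriers from the reactant at its lowest located minimum; both levels on geometries from B3LYP-D3(BJ)/def2-SVP. +1.1 kcal/mol: by so much this step's barrier moves from B3LYP/def2-SVP, 28.9 kcal/mol, to B3LYP-D3(BJ)/def2-SVP, 30.0 kcal/mol. In its class, 41 steps computed alike, the same change comes to +0.9 kcal/mol in the median and to between +0.1 kcal/mol and +1.4 kcal/mol in eight of ten: this step lies inside that span. Add the class's median to a barrier at B3LYP/def2-SVP: in eight of ten or more of these steps the sum lay within 0.8 kcal/mol of the barrier at B3LYP-D3(BJ)/def2-SVP; on a next step of the class allow for as much. This step's own sum, 29.8 kcal/mol, misses its barrier at B3LYP-D3(BJ)/def2-SVP by 0.2 kcal/mol: within the allowance; with nothing added the two barriers lie 1.1 kcal/mol apart; this step is one of the 41 steps counted.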